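In `O=[C:7]=[CH2:9].FC[C:8]#[CH:4]>>O=[C:7]1[CH2:9][CH:4]=[C:8]1CF` I have to make two bonds: C9-C4 and C7-C8. I look for a bond to break outright and find none in the drawing. C9-C7 drops to a single bond. C8-C4 is triple on the left and double on the right. As drawn, from left to right, this step is a [2+2] cycloaddition of a ketene with an alkyne to a cyclobutenone.

Now I read the atoms. In the ketene, C7 carries the oxygen and C9 is the methylene end. In the alkyne, C4 carries a hydrogen and C8 carries the fluoromethyl group. C9 goes to C4, and C7 goes to C8. The product has a ring of four carbon atoms, with the carbonyl at C7 and the fluoromethyl group on C8.

That settles the connectivity. The energy is still open. How high is the saddle point between these two ends? From which zero do I count it? How far does the number move when the method changes on the same geometries? What does a continuum solvent do to it?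

I fix the terms of the count. Barriers are counted from the separated molecules; unless something else is named they are given in electronic energy, in the gas phase, at ωB97M-V/def2-TZVP//B3LYP-D3(BJ)/def2-SVP. The saddle point carries a 31.5 kcal/mol barrier in electronic energy above the separated molecules at ωB97M-V/def2-TZVP//B3LYP-D3(BJ)/def2-SVP in the gas phase.

I move the zero now. Two partners can meet in a complex, and the minimum at the reactant end of the path is a starting point of its own. The same saddle point carries a 34.8 kcal/mol barrier in electronic energy above the complex of the two partners at ωB97M-V/def2-TZVP//B3LYP-D3(BJ)/def2-SVP in the gas phase. I want the gap between the two zeros on the method of the geometry itself. Counted from the complex of the two partners the barrier in electronic energy at B3LYP-D3(BJ)/def2-SVP in the gas phase is 5.2 kcal/mol higher than counted from the separated molecules. One caution: in a basis of this size each partner borrows the other's basis functions once the two are close, which lowers the complex and the transition state by a few kcal/mol against the separated molecules (basis-set superposition).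

Next I return to the separated molecules and keep every geometry. Only the method changes. With the saddle point and the minima on both sides kept as optimised at B3LYP-D3(BJ)/def2-SVP, the barrier in electronic energy above the separated molecules in the gas phase comes to 24.7 kcal/mol at B3LYP-D3(BJ)/def2-SVP, 22.6 kcal/mol at B3LYP-D3(BJ)/6-31G(d), 32.6 kcal/mol at M06-2X/def2-TZVP and 31.5 kcal/mol at ωB97M-V/def2-TZVP. I take the shifts one at a time, each against the method of the geometry. Going from B3LYP-D3(BJ)/def2-SVP to B3LYP-D3(BJ)/6-31G(d)//B3LYP-D3(BJ)/def2-SVP, in electronic energy in the gas phase, lowers the barrier, counted from the separated molecules, by 2.2 kcal/mol. Going from B3LYP-D3(BJ)/def2-SVP to M06-2X/def2-TZVP//B3LYP-D3(BJ)/def2-SVP, in electronic energy in the gas phase, raises the barrier, counted from the separated molecules, by 7.9 kcal/mol.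

The solvents come last. I start with the polar one, under both of its models. Going from the gas phase to a conductor-like polarizable continuum model of acetonitrile at B3LYP-D3(BJ)/def2-SVP, in electronic energy, lowers the barrier, counted from the separated molecules, by 1.7 kcal/mol, and going from the gas phase to the SMD (solvation model based on density) continuum model of acetonitrile at B3LYP-D3(BJ)/def2-SVP, in electronic energy, lowers the barrier, counted from the separated molecules, by 2.0 kcal/mol. I turn to the other solvent, again under both models. Going from the gas phase to a conductor-like polarizable continuum model of toluene at B3LYP-D3(BJ)/def2-SVP, in electronic energy, moves the barrier, counted from the separated molecules, by 0.8 kcal/mol, which counts as about the same, and going from the gas phase to the SMD (solvation model based on density) continuum model of toluene at B3LYP-D3(BJ)/def2-SVP, in electronic energy, lowers the barrier, counted from the separated molecules, by 1.2 kcal/mol.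

Where does the step lead? The step has a reaction energy in electronic energy between the minima at the two ends of the path at ωB97M-V/def2-TZVP//B3LYP-D3(BJ)/def2-SVP in the gas phase that comes to -35.1 kcal/mol. The path shows a reaction energy in electronic energy between the minima at the two ends of the path at B3LYP-D3(BJ)/def2-SVP in the gas phase that comes to -36.4 kcal/mol.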